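`O=c1o[cH:8][c:7](-c2ccccc2)[cH:6][cH:1]1.[CH:3]#[CH:9]>>O=C1O[C@H:8]2[C:7](c3ccccc3)=[CH:6][C@@H:1]1[CH:3]=[CH:9]2`

`O=c1o[cH:8][c:7](-c2ccccc2)[cH:6][cH:1]1.Cl[C:3]#[CH:9]>>O=C1O[C@H:8]2[C:7](c3ccccc3)=[CH:6][C@@H:1]1[C:3](Cl)=[CH:9]2`

Each of the two reactions drawn here, read from left to right, is a Diels-Alder reaction of a 2-pyrone with an alkyne.

Both the hydrogen member and the chloro member start from the same pyrone: a six-membered ring with one oxygen in it and a carbonyl carbon beside that oxygen. Going round the ring from the oxygen, away from the carbonyl carbon, you meet C8, C7, C6 and C1, and C1 closes back onto the carbonyl carbon. These four carbons are the diene, and C7 carries a phenyl group. The partner is acetylene in the hydrogen member and chloroacetylene in the chloro member, each with a triple bond between C3 and C9.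

In both reactions two bonds form, C1-C3 and C8-C9, and nothing breaks as drawn. Within the diene, C6-C7 rises to a double bond, while C1-C6 and C7-C8 drop to single bonds. C3-C9 is drawn triple in the partner and double in the product.

The one group that is changed stands on C3: a hydrogen in the hydrogen member, a chloro group in the chloro member. It sits directly on an atom that takes a new bond, the alkyne carbon that joins C1. C9, which joins C8, carries hydrogen in both.

Each product is a bridged bicyclic lactone with C1 and C8 as bridgeheads. Three two-atom bridges link them: the ester unit, C6-C7 with its phenyl group, and C3-C9, which bears the chloro group in the chloro member.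

Which barrier is the lower is said only for gaps over 1.0 kcal/mol; the geometries come from B3LYP-D3(BJ)/def2-SVP for both levels; every barrier below is an electronic energy in the gas phase; both members' barriers are counted from the separated molecules.

At B3LYP/def2-SVP, the hydrogen member has a barrier of 24.8 kcal/mol and the chloro member one of 26.8 kcal/mol, a gap of 2.0 kcal/mol with the hydrogen member as the lower.

At B3LYP-D3(BJ)/def2-SVP the barrier is 17.6 kcal/mol for the hydrogen member and 18.1 kcal/mol for the chloro member; at 0.5 kcal/mol apart the two are too close to call.

The barriers move by -7.2 kcal/mol for the hydrogen member and by -8.7 kcal/mol for the chloro member between B3LYP/def2-SVP and B3LYP-D3(BJ)/def2-SVP; taken as the chloro member's barrier less the hydrogen member's, the gap is +2.0 kcal/mol at B3LYP/def2-SVP and +0.5 kcal/mol at B3LYP-D3(BJ)/def2-SVP, a move of 1.5 kcal/mol.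

With 533 pairs of 315 reactions of this class counted, a barrier's move has a median size of 9.3 kcal/mol, a gap's move one of 0.9 kcal/mol, and eight of ten gaps move by no more than 2.0 kcal/mol; where the gap is called at B3LYP/def2-SVP, in 329 pairs, the order holds at B3LYP-D3(BJ)/def2-SVP in 238, turns in 6 and is too close to call in 85; the count holds this pair too.

For a further pair of this class, carry the gap over from B3LYP/def2-SVP to B3LYP-D3(BJ)/def2-SVP unchanged and allow 2.0 kcal/mol, which covers eight cases of ten; against a gap's 0.9 kcal/mol, a barrier's own median move is 9.3 kcal/mol: twice as much or more; none of these numbers says how accurate either level is.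

With 1.5 kcal/mol, the move of this pair's gap lies within the 2.0 kcal/mol that eight of ten keep; the pair's order, called at B3LYP/def2-SVP, comes too close to call at B3LYP-D3(BJ)/def2-SVP.

How often such an estimate holds was counted on some computed cases of the class; for further cases it may hold less often.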